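Notes to self on this step. What the forecaster could see: the drawn structures, the bonds that change, the level, the medium and the question asked. What it could not see: any number from the calculation. So I start where it started, with the drawing.

The step as drawn: `CC(=O)N(C)[C@]1(C)C[C@H:6]2[C:4](=O)[O:3][C@@H:5]1[CH:9]=[CH:8]2>>O=[C:4]=[O:3].CC(=O)N(C)[C@]1(C)C[CH:6]=[CH:8][CH:9]=[CH:5]1`

The step drawn here, read from left to right, is a retro-Diels-Alder loss of carbon dioxide from the bicyclic adduct of a 2-pyrone and an alkene.

Reading the left side: a six-membered carbon ring runs through C5, C9, C8, C6, a methylene carbon and a quaternary carbon. The quaternary carbon is bonded to C5 and carries a methyl group and an amide nitrogen, and that nitrogen bears its own methyl group and an acetyl group. A two-atom bridge spans the ring: the ring oxygen O3 is bonded to C5, and the carbonyl carbon C4 is bonded to C6. C8 and C9 share the one double bond of the ring. Two bonds break, C6-C4 and C5-O3. On the right the ring holds two double bonds, so C6-C8 rises to a double bond, C9-C5 rises to a double bond and C8-C9 drops to a single bond. O3-C4 rises to a double bond in the carbon dioxide.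

The forecaster reasoned that both breaking bonds were ordinary single bonds in a rigid bicyclic cage. It judged that the product would be only a conjugated diene, and it inferred a barrier from those two points. The forecaster expected the two bonds to break out of step. It reasoned that C5-O3 was the more polar bond and that C5 would gain allylic character as the electrons shifted. C5-O3 should then be further along and the longer of the two, while C6-C4 should lag a little. Both bonds would be stretched and still unseparated, and the carbon dioxide fragment would still be bent. The forecaster concluded that the transition state would sit in the middle of the path.

Now the calculation. Unless something else is named, an energy here is a free energy (harmonic, 1 atm) at ωB97M-V/def2-TZVP on geometries from B3LYP-D3(BJ)/def2-SVP in the gas phase, and a barrier is counted from the reactant at its lowest located minimum.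

Across the whole step the calculation has a -16.7 kcal/mol reaction energy in free energy (harmonic, 1 atm) between the separate, relaxed molecules of the two sides at ωB97M-V/def2-TZVP//B3LYP-D3(BJ)/def2-SVP in the gas phase. For the climb itself the optimised saddle point yields a barrier in free energy (harmonic, 1 atm) above the reactant at its lowest located minimum at ωB97M-V/def2-TZVP//B3LYP-D3(BJ)/def2-SVP in the gas phase that comes to 39.4 kcal/mol. The blind forecast of 30.0 kcal/mol for the barrier in free energy (harmonic, 1 atm) above the reactant at its lowest located minimum at ωB97M-V/def2-TZVP//B3LYP-D3(BJ)/def2-SVP in the gas phase lies 9.4 kcal/mol under the calculated value.

Geometry next, beginning with the carbon-carbon bond. The optimised structures have C6-C4 measuring 1.52 Å at the reactant end of the path and C6-C4 measuring 1.79 Å at the transition state. The forecast of 2.15 Å for C6-C4 is 0.36 Å longer than the calculated value.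

On the carbon-oxygen side the path has C5-O3 measuring 1.45 Å at the reactant end of the path and C5-O3 measuring 2.20 Å at the transition state. The forecast of 2.20 Å for C5-O3 is exactly the calculated value and counts as a hit.

On terms for what comes next: the charges are IAO charges and the bond orders are of Wiberg's kind, in the IAO basis, at B3LYP-D3(BJ)/def2-SVP. The breaking bonds carry a C6-C4 bond order of 0.58 at the transition state and a C5-O3 bond order of 0.27. The ring bonds show a C6-C8 bond order of 1.28, a C9-C5 bond order of 1.47 and a C8-C9 bond order of 1.42. The departing unit has an O3-C4 bond order of 1.51.

C6-C4 has covered 38% of the way to its product bond order, and C5-O3 has covered 71% of the way to its product bond order. On average the two breaking bonds stand at 55% of their change in bond order. Along the path the bonds change in one stage. Along the path C5-O3 changes before C6-C4. The blind forecast that the transition state would be central holds: the transition state is central.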